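`C[C:6](=[C:8]=O)/[C:2](C)=[CH:3]/N`

Student: If I put a methyl group on C2 of this aminovinyl ketene in place of the hydrogen, what happens to the ring closure?

Start with what the two reactions share. In both, the chain runs from the ketene carbon C8 through C6 and C2 to C3, and C3 carries the amino group. C6 bears a methyl group in both. The step is written `C[C:6](=[C:8]=O)/[C:2](C)=[CH:3]/N>>C[C:6]1=[C:2](C)[C@H:3](N)[C:8]1=O` for the methyl member and `C[C:6](=[C:8]=O)/[CH:2]=[CH:3]/N>>C[C:6]1=[CH:2][CH:3](N)[C:8]1=O` for the hydrogen member. One new bond, C3-C8, forms, and it joins the two ends of the chain to a ring of four carbon atoms. Along the way C6-C8 drops to a single bond, C6-C2 rises to a double bond, and C2-C3 drops to a single bond. The reacting atoms at the saddle point form a ring of four atoms in either case.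

Now the one change. The starting material is `C[C:6](=[C:8]=O)/[C:2](C)=[CH:3]/N` in one case and `C[C:6](=[C:8]=O)/[CH:2]=[CH:3]/N` in the other. The varied group sits on C2. This atom takes no part in the new bond, but it stands directly next to C3, and both of its bonds within the chain change their order. That leaves three things to ask. How high is each barrier? How close have the two chain ends come at each saddle point? Where does each step end in energy?

Before any energy is named, a word on convention: what follows is electronic energy at ωB97M-V/def2-TZVP on geometries from B3LYP-D3(BJ)/def2-SVP in the gas phase wherever nothing else is named, with each barrier counted from the minimum at the reactant end of the path. On the barrier, the computed result is that going from the hydrogen member to the methyl member lowers the barrier in electronic energy above the minimum at the reactant end of the path at ωB97M-V/def2-TZVP//B3LYP-D3(BJ)/def2-SVP in the gas phase by 1.2 kcal/mol, from 25.1 kcal/mol to 23.9 kcal/mol.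

Next, look at the two saddle points and judge for yourself how alike they are. The group stands beside C3. The bond to ask about is the one that closes the ring. The optimised structure with the methyl group has C3-C8 measuring 2.08 Å at the transition state of the methyl member. Its counterpart has C3-C8 measuring 2.11 Å at the transition state of the hydrogen member. As for the place of the saddle point along the path, the transition state is central in both members.

Then the end of the step, the cyclobutenone `CC1=C(C)[C@H](N)C1=O` or `CC1=CC(N)C1=O`. Here the reaction energy in electronic energy between the minima at the two ends of the path at ωB97M-V/def2-TZVP//B3LYP-D3(BJ)/def2-SVP in the gas phase for the hydrogen member, -0.5 kcal/mol, is higher than that for the methyl member, -2.9 kcal/mol.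

Finally, you can see how the two barriers look when the energies are taken straight from the geometry optimisation. The methyl member has a 22.6 kcal/mol barrier in electronic energy above the minimum at the reactant end of the path at B3LYP-D3(BJ)/def2-SVP in the gas phase for the methyl member. The hydrogen member has a 24.0 kcal/mol barrier in electronic energy above the minimum at the reactant end of the path at B3LYP-D3(BJ)/def2-SVP in the gas phase for the hydrogen member.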